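Begin with the drawing, since nothing else can be taken on trust: `CC(C)(C)[C:7](=[O:5])[N-:3][N+:9]#[C:2]c1cccc(C#N)c1>>CC(C)(C)[c:7]1[o:5][c:2](-c2cccc(C#N)c2)[n:9][n:3]1`. A tert-butyl group sits on C7, which also carries the carbonyl oxygen O5 and the nitrogen N3. N3 bears the negative formal charge and its neighbour N9 the positive one. C2, triple-bonded to N9, carries a benzene ring with a cyano group.

As drawn, from left to right, this step is a ring closure of an N-acyl nitrile imine to a 1,3,4-oxadiazole.

What has to change in the bonds? As drawn, C2-O5 forms. C7-O5 drops to a single bond, C2-N9 drops to a double bond, and N3-C7 rises to a double bond. The drawn product holds a five-membered ring with one oxygen and two neighbouring nitrogens.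

Two questions stay open. How high is the barrier to this closure, and how much does that number depend on the level at which it is taken? Before any value, a sceptic asks where the structures come from. The saddle point and the minima on both sides were optimised at B3LYP-D3(BJ)/def2-SVP, and every other level here is a single point on those geometries. The level is B3LYP-D3(BJ)/def2-SVP in the gas phase, the energies are given in electronic energy and a barrier is counted from the reactant at its lowest located minimum, unless something else is named.

What does another basis set do to the barrier? With B3LYP-D3(BJ)/def2-SVP as the reference, B3LYP-D3(BJ)/6-31G(d)//B3LYP-D3(BJ)/def2-SVP gives a barrier, counted from the reactant at its lowest located minimum, that is 2.1 kcal/mol lower, in electronic energy in the gas phase. What does another functional on the same basis set do? With B3LYP-D3(BJ)/def2-SVP as the reference, PBE0-D3(BJ)/def2-SVP//B3LYP-D3(BJ)/def2-SVP moves the barrier, counted from the reactant at its lowest located minimum, by no more than 0.4 kcal/mol, in electronic energy in the gas phase: the two values count as about the same. And the level that differs in both functional and basis set? With B3LYP-D3(BJ)/def2-SVP as the reference, ωB97X-D/def2-TZVP//B3LYP-D3(BJ)/def2-SVP moves the barrier, counted from the reactant at its lowest located minimum, by no more than 0.2 kcal/mol, in electronic energy in the gas phase: the two values count as about the same.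

Those are differences, and the barriers themselves still have to be seen. Level after level on the same structures (the saddle point and the minima on both sides, from B3LYP-D3(BJ)/def2-SVP), the barrier in electronic energy above the reactant at its lowest located minimum in the gas phase reads 6.2 kcal/mol at B3LYP-D3(BJ)/def2-SVP, 4.1 kcal/mol at B3LYP-D3(BJ)/6-31G(d), 6.6 kcal/mol at PBE0-D3(BJ)/def2-SVP and 6.4 kcal/mol at ωB97X-D/def2-TZVP.

The other end of the path remains to be checked: where does the product lie relative to the reactant? At the geometry's own level, the calculation assigns the step a -34.0 kcal/mol reaction energy at B3LYP-D3(BJ)/def2-SVP in the gas phase, in electronic energy, between the reactant and the product, each at its lowest located minimum. The second basis set brings a -37.9 kcal/mol reaction energy at B3LYP-D3(BJ)/6-31G(d)//B3LYP-D3(BJ)/def2-SVP in the gas phase, in electronic energy, between the reactant and the product, each at its lowest located minimum. The next level brings a -38.6 kcal/mol reaction energy at PBE0-D3(BJ)/def2-SVP//B3LYP-D3(BJ)/def2-SVP in the gas phase, in electronic energy, between the reactant and the product, each at its lowest located minimum. The final level brings a -40.6 kcal/mol reaction energy at ωB97X-D/def2-TZVP//B3LYP-D3(BJ)/def2-SVP in the gas phase, in electronic energy, between the reactant and the product, each at its lowest located minimum.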